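Which bonds change in this ring, and what sits around the atoms that react?

Start from the groups in the drawing, `C[C:2]1=[C:8](c2cccnc2)[CH2:10][CH:6]=[CH:1][CH2:4]1>>C[c:2]1[c:8](-c2cccnc2)[cH:10][cH:6][cH:1][cH:4]1.[H][H]`: a methyl group sits on C2 and a pyridyl group on C8, with C2 bonded to the reacting carbon C4 and C8 bonded to the reacting carbon C10. As drawn, from left to right, this step is a loss of dihydrogen from a cyclohexa-1,4-diene to an arene.

The reactant is a six-membered carbon ring with its two double bonds at C8-C2 and C1-C6. C10 and C4 are methylene carbons, each lying between those double bonds, with H10 on C10 and H4 on C4 as the two hydrogens that leave. On the product side stand two molecules. One is a benzene ring bearing the methyl group on C2 and the pyridyl group on C8, and C10, C6, C1 and C4 each bear a hydrogen there. The other is dihydrogen, with H10-H4 as the one new bond of the step. The bonds gone are H10-C10 and C4-H4. The ring bonds C10-C8, C10-C6, C2-C4 and C4-C1, drawn single in the reactant, and C8-C2 and C1-C6, drawn double there, are drawn alike in the benzene ring of the product.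

The two levels differ in how the energy is computed, not in the structures: the geometries are those of B3LYP-D3(BJ)/def2-SVP; the comparison is of electronic energies in the gas phase; reaction energies are differences between the separate, relaxed molecules of the two sides. At B3LYP-D3(BJ)/def2-SVP this step's reaction energy is -1.2 kcal/mol; at ωB97M-V/def2-TZVP it is 1.6 kcal/mol: a shift of +2.8 kcal/mol; the reaction energy's sign turns between the two levels. Within the class, over 117 counted steps, the median shift is +2.7 kcal/mol, with eight of ten between +2.3 kcal/mol and +3.5 kcal/mol; this step is among those counted and lies inside that span. For a further step of this class, add 2.7 kcal/mol to the value at B3LYP-D3(BJ)/def2-SVP, and the result estimates that step's reaction energy at ωB97M-V/def2-TZVP, give or take 0.8 kcal/mol, that span's farthest reach from its median; the margin is on the shift between the two levels alone, not on how accurate either level is. This step by the rule: -1.2 kcal/mol plus 2.7 kcal/mol comes to 1.5 kcal/mol; at ωB97M-V/def2-TZVP the calculation gives 1.6 kcal/mol, a gap of 0.1 kcal/mol, inside the margin.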